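In `N#C[C:6]1=[CH:5][CH:9]=[CH:3]C1.COC[C:7](C)=[S:2]>>COC[C@@:7]1(C)[C@@H:3]2C[C@@:6](C#N)([CH:5]=[CH:9]2)[S:2]1`, the bonds to be made are C3-C7 and C6-S2, and the drawing has no bond that breaks. C7-S2 drops to a single bond, as do C3-C9 and C5-C6, while C9-C5 rises to a double bond.

The step drawn here, read from left to right, is a hetero-Diels-Alder reaction of a diene with a thiocarbonyl compound.

What is the diene? It is a cyclopentadiene whose ring holds C6, C5, C9, C3 and an unlabelled methylene. Double bonds join C6 to C5 and C9 to C3. The diene's ends are C3, which bears one hydrogen, and C6, which bears the cyano group.

What is the partner? It is a thiocarbonyl compound with its double bond between C7 and S2. C7 carries a methyl group and a methoxymethyl group.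

What is new in the product? C7 and S2 now form a two-atom bridge between C3 and C6, and the methylene forms a one-atom bridge between the same carbons. The six-membered ring of this bicyclic skeleton runs through C3, C7, S2, C6, C5 and C9. C6 now bears the cyano group and S2, and C7 bears its two groups, S2 and C3.

On geometries from B3LYP-D3(BJ)/def2-SVP throughout: electronic energies in the gas phase, with barriers from the separated molecules. This step's barrier reads 3.7 kcal/mol at B3LYP-D3(BJ)/def2-SVP and 9.6 kcal/mol at ωB97M-V/def2-TZVP, a move by +5.9 kcal/mol. The moves of 148 steps computed alike in its class have the median +6.1 kcal/mol; between +3.9 kcal/mol and +7.2 kcal/mol fall eight of ten moves: this step lies inside that span. On a next step computed alike the B3LYP-D3(BJ)/def2-SVP barrier and the class's median together estimate the barrier that ωB97M-V/def2-TZVP would give, allowance 2.2 kcal/mol: of the steps counted, eight of ten or more bear that out. Taken as it is, this step's barrier at B3LYP-D3(BJ)/def2-SVP misses the one at ωB97M-V/def2-TZVP by 5.9 kcal/mol; the sum with the median is 9.8 kcal/mol, 0.2 kcal/mol the distance left: within the allowance. This step is not among the 148 steps counted.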